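What happens to the bonds in `C/[N+:7]([CH2-:4])=[CH:5]\C#N.CC(=O)O[CH:1]=[CH2:9]>>CC(=O)O[C@@H:1]1[C@@H:5](C#N)[N:7](C)[CH2:4][CH2:9]1`, and how far does a computed figure for this step depend on the method behind it?

The bonds to be made are C5-C1 and C4-C9; what gives way is the double bond C1-C9, which drops to a single bond. The step drawn here, read from left to right, is a 1,3-dipolar cycloaddition of an azomethine ylide to an alkene. On the left stand two molecules. One is built on a chain of three atoms, C4, N7 and C5. C4 is a methylene end with a formal negative charge, and N7 carries the formal positive charge and a methyl group. N7 is double-bonded to C5, and C5 bears one hydrogen and the cyano group. The other molecule is vinyl acetate: C1 bears one hydrogen and the acetoxy group through its oxygen, and C9 is a methylene end. On the right stands one molecule, a saturated ring of five atoms that holds one nitrogen. In it the double bond between N7 and C5 has become a single bond, and the formal charges on N7 and C4 are gone. C5 and C1, now neighbours, bear the cyano and the acetoxy group, and both are drawn as stereocentres; C4 and C9 are neighbouring methylene groups.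

The geometries come from B3LYP-D3(BJ)/def2-SVP and stay the same at both levels; reaction energies are differences between the separate, relaxed molecules of the two sides; the energies are electronic, in the gas phase. This step's reaction energy reads -50.0 kcal/mol at B3LYP/def2-SVP and -57.3 kcal/mol at B3LYP-D3(BJ)/def2-SVP; that is a shift of -7.3 kcal/mol. For this class (449 counted steps), the shift has a median of -8.0 kcal/mol, eight of ten from -9.3 kcal/mol to -6.5 kcal/mol; this step, one of those counted, lies inside that span. For a further step of this class, take 8.0 kcal/mol off its reaction energy at B3LYP/def2-SVP to estimate the one at B3LYP-D3(BJ)/def2-SVP, allowing 1.5 kcal/mol (how far that span reaches from its median); the margin is on the shift between the two levels alone, not on how accurate either level is. This step by the rule: -50.0 kcal/mol less 8.0 kcal/mol comes to -58.0 kcal/mol; at B3LYP-D3(BJ)/def2-SVP the calculation gives -57.3 kcal/mol; the difference, 0.7 kcal/mol, is inside the margin. For steps of this kind the more reliable ωB97M-V/def2-TZVP puts the reaction energy about 7 kcal/mol lower than B3LYP-D3(BJ)/def2-SVP does, which would make it about -64 kcal/mol for this step.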